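`CC(C)/[CH:4]=[S+:9]/[O-:8].C[C:1]#[C:3]c1ccco1`

One atom separates the two structures: the ring on C3 of the alkyne is a 2-furyl group in `C[C:1]#[C:3]c1ccco1` and an oxazol-2-yl group in `C[C:1]#[C:3]c1ncco1`, where a ring nitrogen stands in place of a ring carbon with its hydrogen, right beside the carbon bonded to C3. The other partner, `CC(C)/[CH:4]=[S+:9]/[O-:8]`, is common to both reactions. In the product, `C[C:1]1=[C:3](c2ncco2)[O:8][S:9][C@H:4]1C(C)C` for the oxazol-2-yl member, a ring of five atoms has closed through C4, S9, O8, C3 and C1. O8-C3 forms, C4-C1 forms, C1-C3 drops from a triple to a double bond, and C4-S9 drops to a single bond. The varied group therefore stands on an atom that gains a bond, and one ring atom further off lies the atom that was swapped.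

What has to be known? Does a swap at that distance reach the barrier at all? Does it reach the oxygen arriving at C3? Does it alter the balance between the two new bonds, or the place where the step ends?

The barrier comes first, and it needs a stated footing: barriers are counted from the complex of the two partners; unless something else is named they are given in electronic energy, in the gas phase, at ωB97M-V/def2-TZVP//B3LYP-D3(BJ)/def2-SVP. Computed on that footing, from the 2-furyl member to the oxazol-2-yl member the barrier in electronic energy above the complex of the two partners at ωB97M-V/def2-TZVP//B3LYP-D3(BJ)/def2-SVP in the gas phase goes down by 1.5 kcal/mol, from 30.0 kcal/mol to 28.5 kcal/mol.

Now the transition states, and the terms for reading them: bond orders are Wiberg bond orders in the IAO basis and charges are IAO charges, at B3LYP-D3(BJ)/def2-SVP. The varied group stands on C3. The bond to ask about next is O8-C3, beginning with the oxygen that closes onto that carbon. What charge does it carry in each member? In the optimised structures, the charge on O8 at the transition state of the 2-furyl member, -0.74 e, is more negative than that at the transition state of the oxazol-2-yl member, -0.71 e.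

Which of the two new bonds has come further in each member? C4-C1 is further along than O8-C3 at the transition state of the 2-furyl member, and at the transition state of the oxazol-2-yl member, C4-C1 is further along than O8-C3. How do the remaining measures of the reacting atoms compare? In the calculation, the two members are about the same in the share of its change in bond order that C4-C1 has made, the share of its change in bond order that O8-C3 has made, the charge on C4, the charge on C1 and the charge on C3, all at the transition state. And the position along the path? Here the transition state is early in both members.

Where does the step end? The calculation has it that the reaction energy in electronic energy between the minima at the two ends of the path at ωB97M-V/def2-TZVP//B3LYP-D3(BJ)/def2-SVP in the gas phase for the oxazol-2-yl member, -47.7 kcal/mol, is lower than that for the 2-furyl member, -43.6 kcal/mol.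

One check remains for a sceptic: how far does the effect hang on the level of theory? The 2-furyl member shows a barrier of 21.7 kcal/mol in electronic energy above the complex of the two partners at B3LYP-D3(BJ)/def2-SVP in the gas phase for the 2-furyl member. The oxazol-2-yl member shows a barrier of 20.6 kcal/mol in electronic energy above the complex of the two partners at B3LYP-D3(BJ)/def2-SVP in the gas phase for the oxazol-2-yl member.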